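The question is how high the barrier of the step `CS/[CH:1]=[CH:5]/[CH:7]=[CH2:4].Clc1ccccc1[CH:2]=[O:3]>>CS[C@@H:1]1[CH:5]=[CH:7][CH2:4][C@H:2](c2ccccc2Cl)[O:3]1` stands and what its transition state looks like. At the sight of the structures the forecaster reasoned that the methylthio group on C1 should concentrate the nucleophilic character of the diene at the far terminus C4. The step drawn here, read from left to right, is a hetero-Diels-Alder reaction of a diene with a heterodienophile. Partner A is `[CH2:4]=[CH:7]/[CH:5]=[CH:1]/SC`, which bears C1, C4, C5 and C7, and partner B is `[O:3]=[CH:2]c1ccccc1Cl`, which bears C2 and O3. The drawn product is a six-membered ring of O3, C1, C5, C7, C4 and C2. C1 keeps the methylthio group and C2 keeps the ortho-chlorophenyl ring. Two bonds form: C4-C2 closes one side of that ring and C1-O3 closes the other. C7-C5 rises to a double bond. C4-C7 drops to a single bond, C5-C1 drops to a single bond, and C2-O3 drops to a single bond.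

The forecaster judged that the aryl ring and its ortho chlorine would make the carbonyl carbon C2 somewhat more electrophilic. It reasoned that O3 would be the nucleophilic end and would have to close onto C1. The forecaster expected the two partners to be polarized in a matching way. From that match one would expect C4-C2 to develop first and to be a good way along at the transition state. The forecaster pictured C1-O3 as lagging considerably and as only beginning to form. It inferred a length for each of these two bonds from that picture. The forecaster concluded that one bond on its way and the other hardly started would make a structure roughly midway in overall progress and therefore central. The forecaster argued that an uncatalyzed addition of an aldehyde to a diene of this kind would pay an entropic price. It thought that the methylthio group should lower the barrier somewhat. The forecaster inferred a free-energy barrier from these two considerations.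

Now the calculation, beginning with the frontier orbitals of the two partners. One pair of levels is the HOMO of partner A at -5.6 eV at B3LYP-D3(BJ)/def2-SVP and the LUMO of partner B at -2.2 eV at B3LYP-D3(BJ)/def2-SVP. The other pair is the HOMO of partner B at -7.2 eV at B3LYP-D3(BJ)/def2-SVP and the LUMO of partner A at -1.0 eV at B3LYP-D3(BJ)/def2-SVP. The gap from the HOMO of partner A to the LUMO of partner B at B3LYP-D3(BJ)/def2-SVP, 3.4 eV, is smaller than the gap from the HOMO of partner B to the LUMO of partner A at B3LYP-D3(BJ)/def2-SVP, 6.2 eV.

The next question is the geometry of the saddle point, taken one forming bond at a time. Two distances frame the carbon-carbon bond: a C4-C2 distance of 1.54 Å at the product end of the path and a C4-C2 distance of 1.93 Å at the transition state. The forecast of 2.05 Å for C4-C2 turned out 0.12 Å too long, which counts as a hit. The carbon-oxygen closure has its own pair, a C1-O3 distance of 1.41 Å at the product end of the path and a C1-O3 distance of 2.16 Å at the transition state. The forecast of 2.75 Å for C1-O3 turned out 0.59 Å too long.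

The bond orders come next, and the bond orders are of Wiberg's kind, in the IAO basis and the charges are IAO charges, at B3LYP-D3(BJ)/def2-SVP. Of the bonds inherited from the two reactants, the saddle point has C7-C5 with a bond order of 1.47 at the transition state and C4-C7 with a bond order of 1.33. Beside them stand C5-C1 with a bond order of 1.40 and C2-O3 with a bond order of 1.38. Charge also passes between the molecules: partner A has given up 0.30 e of charge at the transition state, and partner B has taken up 0.30 e of charge at the transition state. How far have the forming bonds come? C4-C2 has made 54% of its change in bond order at the transition state, and C1-O3 has made 28% of its change in bond order. The two forming bonds have made 41% of their change in bond order on average, and the structure has a synchronicity of 0.69 at the transition state. The blind forecast that the transition state would be central holds: the saddle point is central. Along the whole route, the path has a single stage.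

The remaining question is energy. Unless the sentence names something else, read every energy as free energy (harmonic, 1 M) at PBE0-D3(BJ)/def2-TZVP on geometries from B3LYP-D3(BJ)/def2-SVP in the gas phase and every barrier as measured from the separated molecules. From one end of the path to the other the calculation gives a reaction energy of -9.6 kcal/mol at PBE0-D3(BJ)/def2-TZVP//B3LYP-D3(BJ)/def2-SVP in the gas phase, in free energy (harmonic, 1 M), between the separate, relaxed molecules of the two sides. The climb to the saddle point comes out as a 28.0 kcal/mol barrier at PBE0-D3(BJ)/def2-TZVP//B3LYP-D3(BJ)/def2-SVP in the gas phase, in free energy (harmonic, 1 M), above the separated molecules. The blind forecast of 29.0 kcal/mol for the barrier in free energy (harmonic, 1 M) above the separated molecules at PBE0-D3(BJ)/def2-TZVP//B3LYP-D3(BJ)/def2-SVP in the gas phase turned out 1.0 kcal/mol too high, which counts as a hit.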